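`C[CH:3](C)[NH:9][C:2](C)(C)[CH:4](C)C`

I start with what is drawn. C3 carries two methyl groups and H3, and it is bonded to N9. N9 carries one hydrogen and links C3 to C2. C2 carries two methyl groups and C4. C4 carries two methyl groups and one hydrogen. I write the step out: `C[CH:3](C)[NH:9][C:2](C)(C)[CH:4](C)C>>C[C:3](C)=[NH+:9][C-:2](C)C.C[CH2:4]C`.

Now I read off the changes. C4-H3 forms. C2-C4 breaks. C3-H3 breaks. So H3 must move from C3 to C4, and C4 leaves with its two methyl groups as propane. C3-N9 rises to a double bond. The drawn product has a positive charge on N9 and a negative charge on C2. At the transition state the reacting atoms form a ring of five atoms. That much I can commit to from the drawing.

What would one expect from these structures? The forecaster reasoned, mistakenly, that nothing would stabilise the separated charges of the product, an azomethine ylide in which resonance in fact shares the negative charge between C2 and C3. It concluded that the step would be strongly uphill, and it judged the barrier from that. The forecaster argued that the transition state should resemble the product and sit late. The forecaster expected C3-H3 to stretch first, with H3 approaching C4. It expected C2-C4 to lengthen substantially only once the hydrogen was largely transferred. The forecaster pictured two stages through a single transition state, with the shift of the hydrogen and then the cleavage of the carbon-carbon bond.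

Now I fix my terms. Unless something else is named, an energy here is an electronic energy at B3LYP-D3(BJ)/def2-SVP in the gas phase, and a barrier is counted from the minimum at the reactant end of the path. By bond order is meant the Wiberg bond order in the IAO basis.

I walk the path now. The bonds I watch are C2-C4, C4-H3 and C3-H3. In the calculation, at 50% of the stretch of the path in which the bonds change the electronic energy at B3LYP-D3(BJ)/def2-SVP in the gas phase is 61.2 kcal/mol above the minimum at the reactant end of the path, with C4-H3 at 1.91 Å (bond order 0.08), C2-C4 at 2.48 Å (0.57), C3-H3 at 1.12 Å (0.84). So the forecast that C2-C4 would lengthen substantially only once the hydrogen was largely transferred does not hold.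

Where does the transition state lie? The transition state comes at 73% of the stretch of the path in which the bonds change. The climb to it comes out as a barrier in electronic energy above the minimum at the reactant end of the path at B3LYP-D3(BJ)/def2-SVP in the gas phase that comes to 72.6 kcal/mol. Beside it stands a barrier in electronic energy above the minimum at the reactant end of the path at ωB97M-V/def2-TZVP//B3LYP-D3(BJ)/def2-SVP in the gas phase that comes to 83.6 kcal/mol.

On the height of the climb, the blind forecast of 70.0 kcal/mol for the barrier in electronic energy above the minimum at the reactant end of the path at B3LYP-D3(BJ)/def2-SVP in the gas phase lies 2.6 kcal/mol under the calculated value. As for where the saddle point sits, the blind forecast that the transition state would be late does not hold: judged by how far the bond changes have come, the transition state is central.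

Do C3-H3 and C4-H3 change together or one after the other? The forecast that C3-H3 would change before C4-H3 along the path does not hold: along the path C3-H3 and C4-H3 change together. And how do C2-C4 and C3-H3 compare at the saddle point? At the transition state, C2-C4 is further along than C3-H3. Does the path run in one stage or in two? The blind forecast that the path would run in two stages does not hold: along the path the bonds change in one stage.

H3 is the atom I follow next, between C3 and C4. The optimised path has this: at 74% of the stretch of the path in which the bonds change the electronic energy at B3LYP-D3(BJ)/def2-SVP in the gas phase is 72.2 kcal/mol above the minimum at the reactant end of the path, with C4-H3 at 1.42 Å (bond order 0.49), C2-C4 at 2.64 Å (0.25), C3-H3 at 1.41 Å (0.45). At 74% of that stretch the path is not yet at its end: the energy there lies 33.9 kcal/mol above the minimum at the product end of the path. The calculation gives a reaction energy in electronic energy between the minima at the two ends of the path at B3LYP-D3(BJ)/def2-SVP in the gas phase that comes to 38.3 kcal/mol. B3LYP-D3(BJ)/def2-SVP puts this step's reaction energy too low: on the same geometries ωB97M-V/def2-TZVP gives +49.5 kcal/mol.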